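In `C1CN(c2oc3c(c[c:7]([Cl:6])cc3n2)C)CCN1C.c1(cc[c:5]([O-:8])cc1)F>>C1N(C)CCN(C1)c1oc2c(c[c:7](cc2n1)[O:8][c:5]1ccc(cc1)F)C.[Cl-:6]`, the C7-O8 bond has to form and the C7-Cl6 bond has to break. As drawn, the step is an attack by an anionic nucleophile at an aromatic carbon that bears a halogen. In the substrate, C7 is a ring carbon that bears Cl6, and the 4-fluorophenoxide brings O8, which is bonded to C5 on a ring that also carries a fluorine. The single negative charge stands on O8 in the reactants and on Cl6 in the products. In the product, O8 is bonded to both C5 and C7, and Cl6 is an anion of its own.

How high is the saddle point between these two sides? Is that height one number, or does it vary with the kind of energy that is quoted? And where does the count begin, with the two molecules apart or with the two partners held together?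

Energies enter here, given in the setting: gas-phase electronic energy, with barriers counted from the separated molecules, save where noted. A neural network potential named OrbMol v2 gave both energies and geometries. The calculation gives the step a barrier that comes to 15.4 kcal/mol above the isolated molecules, in electronic energy. A single starting conformer lies behind the barrier.

The next question concerns the kind of energy. Free energy is the kind to place beside it, and its vibrational terms call for a choice on the soft modes. The treatment of low modes after Grimme places the entropy of each vibration between that of a harmonic oscillator and that of a free rotor, closer to the rotor the softer the vibration, while zero-point energy and enthalpy remain harmonic. For this step, in free energy (Grimme's treatment of low modes, at 298 K and 1 atm), the barrier from the separate molecules stands 14.1 kcal/mol above its value in electronic energy. The step then has a barrier that comes to 29.5 kcal/mol above the separated molecules, in free energy.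

The other question concerns the zero. The two partners can be taken as molecules apart, as so far, or as the two held together in one minimum on the reactant side. The electronic barrier is 15.1 kcal/mol higher from the partners' complex than from the separated molecules. The same saddle point then carries a barrier that comes to 30.5 kcal/mol above the partners' complex, in electronic energy. Its free-energy companion is a barrier that comes to 30.6 kcal/mol above the two partners' complex, in free energy.

Where does the step lead? It has a reaction energy of -17.8 kcal/mol between the two end minima, where the products stay together as one complex (a count from the complex of the reactants, not from the isolated molecules), in electronic energy. The potential approximates ωB97M-V/def2-TZVPD. The energy of the saddle point was lowered by three tenths of a kcal/mol, to agree with DFT on steps of this kind.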